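`CC[C:4]1=[CH:3][S:6][C:9](C)(C)[CH:7]=[CH:5]1>>CC/[C:4]([CH:3]=[S:6])=[CH:5]/[CH:7]=[C:9](C)C`

`C[C:9]1(C)[CH:7]=[CH:5][C:4]([N+](=O)[O-])=[CH:3][S:6]1>>C[C:9](C)=[CH:7]/[CH:5]=[C:4](/[N+](=O)[O-])[CH:3]=[S:6]`

Read from left to right, both reactions drawn here are of one class: each is a six-electron ring opening of a 2H-thiopyran, in which the bond from sulfur to the saturated ring carbon breaks, to an open-chain thiocarbonyl compound with a cis middle double bond.

The single change between the two structures is the group on C4: an ethyl group in the ethyl member, a nitro group in the nitro member. In both members the reactant is a six-membered ring of five carbons and one sulfur. S6 is bonded to C3 and to C9, the saturated ring carbon, which carries two methyl groups. C4-C3 and C7-C5 are the two double bonds of the ring, linked through the single bond C5-C4. One bond breaks, S6-C9, and no new bond forms. In the same step, S6-C3, C9-C7 and C5-C4 each rise to a double bond, while C4-C3 and C7-C5 each drop to a single bond. The varied group stands on neither atom of the breaking bond: C4 lies two bonds from S6 through C3 and three bonds from C9 through C5 and C7. C4 is, however, an end of two bonds that change from double to single or from single to double. Each product is an open chain with a terminal sulfur on C3 and a C9 end bearing the two methyl groups; the ethyl or nitro group remains on C4, next to the thiocarbonyl carbon C3.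

The zero of both barriers is the reactant at its lowest located minimum; the barriers are given in electronic energy, in the gas phase; one set of geometries, from B3LYP-D3(BJ)/def2-SVP, serves both levels; at 1.0 kcal/mol or less a gap counts as too close to call.

At M06-2X/def2-TZVP the calculation gives 31.4 kcal/mol for the ethyl member and 29.0 kcal/mol for the nitro member; between the two lies a gap of 2.4 kcal/mol, the nitro member being the lower.

For the ethyl member the barrier at ωB97M-V/def2-TZVP is 32.9 kcal/mol, for the nitro member it is 30.0 kcal/mol: the nitro member has the lower barrier, by 2.9 kcal/mol.

The ethyl member's barrier moves by +1.5 kcal/mol from M06-2X/def2-TZVP to ωB97M-V/def2-TZVP, the nitro member's by +1.0 kcal/mol; the nitro member's barrier less the ethyl member's makes a gap of -2.4 kcal/mol before the change and of -2.9 kcal/mol after, a move of 0.5 kcal/mol.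

Across 263 counted pairs of 242 reactions in this class, by size, the median move is 1.2 kcal/mol for a barrier and 0.2 kcal/mol for a gap, and eight gaps of ten move by 0.4 kcal/mol or less; among the 154 pairs with a called gap at M06-2X/def2-TZVP the order is the same at ωB97M-V/def2-TZVP for 148, the other way round for none and too close to call for 6; the count takes in this pair too.

Turning to a further pair of the class, the gap at M06-2X/def2-TZVP stands for the gap at ωB97M-V/def2-TZVP, give or take 0.4 kcal/mol in eight cases of ten; against a gap's 0.2 kcal/mol, a barrier's own median move is 1.2 kcal/mol: twice as much or more; these numbers leave aside how near either level comes to the truth.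

For this pair the gap's move is 0.5 kcal/mol: beyond the 0.4 kcal/mol that covers eight cases of ten; the order of the two holds, with the nitro member the lower at M06-2X/def2-TZVP as at ωB97M-V/def2-TZVP.

How often such an estimate holds was counted on some computed cases of the class; for further cases it may hold less often.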